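A: On the left of `CCOC(=O)C[C@@H:1]([CH2:3]C)[O:9][C:4](SC)=[S:5]>>CCOC(=O)C/[CH:1]=[CH:3]/C.CS[C:4](=[O:9])[SH:5]`, C1 carries O9, a hydrogen, C3 and a methylene group that leads on to the ethyl ester group. C3 carries H3, a second hydrogen and a methyl group. O9 links C1 to C4, and C4 bears a methylthio group and the doubly bonded S5.

B: Which bonds must change?

A: H3-S5 forms, while H3-C3 and C1-O9 break. C3-C1 rises to a double bond, O9-C4 rises to a double bond and C4-S5 drops to a single bond.

A: The step drawn here, read from left to right, is a Chugaev elimination.

B: What would one expect from the structures alone?

A: The forecaster reasoned that the transfer of H3 and the cleavage of C1-O9 would be coupled through the cyclic arrangement, so the path should run in one stage with no intermediate.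

B: And which bond should move ahead?

A: The forecaster argued that the two alkyl arms on C1 would stabilise positive character there, so C1-O9 should run ahead of H3-S5. The forecaster thought that the dithiocarbonate fragment would spread the charge arriving on O9, which would make it a reasonable leaving group. It reasoned that H3 would be a plain hydrogen, so S5 would have to do real work for it and H3-S5 should lag.

B: The height and the place of the saddle point?

A: The forecaster reasoned that extensive bond reorganisation would set the height of the barrier. It expected the transition state to be central, with bonds partly broken and partly formed and the alkene incomplete.

B: Now the calculation. What are its conventions?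

A: Unless something else is named, barriers are counted from the minimum at the reactant end of the path and given in electronic energy, in the gas phase, at B3LYP-D3(BJ)/def2-SVP. Bond orders are Wiberg bond orders in the IAO basis and charges are IAO charges.

B: Where do H3-S5, H3-C3 and C1-O9 stand on the way up?

A: 25% of the way along the stretch of the path in which the bonds change, the electronic energy at B3LYP-D3(BJ)/def2-SVP in the gas phase lies 21.7 kcal/mol above the minimum at the reactant end of the path; H3-S5 measures 2.11 Å (bond order 0.09), H3-C3 measures 1.11 Å (0.82), C1-O9 measures 1.85 Å (0.60).

B: Where does the transition state lie?

A: The transition state is reached at 52% of the stretch of the path in which the bonds change. The blind forecast that the transition state would be central holds: early or late is judged here by the bond orders: on average the three forming and breaking bonds have come 43% of their way at the transition state (early under 40%, late over 60%), which makes it central; the place on the way, in per cent of the stretch, is a second measure.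

B: How high is that transition state?

A: The calculation gives a 33.4 kcal/mol barrier above the minimum at the reactant end of the path, in electronic energy at ωB97M-V/def2-TZVP//B3LYP-D3(BJ)/def2-SVP in the gas phase. Beside it stands a 26.9 kcal/mol barrier above the minimum at the reactant end of the path, in electronic energy at B3LYP-D3(BJ)/def2-SVP in the gas phase. The blind forecast of 36.0 kcal/mol for the barrier in electronic energy above the minimum at the reactant end of the path at B3LYP-D3(BJ)/def2-SVP in the gas phase came out 9.1 kcal/mol too high.

B: Do the bonds change together or one after the other?

A: Along the path H3-C3 lags behind C1-O9, and along the path H3-C3 and H3-S5 change together. For C1-O9, C1-O9 has made half of its change by 39% of the stretch of the path in which the bonds change. For H3-C3, H3-C3 has made half of its change by 61% of that stretch. For H3-S5, H3-S5 has made half of its change by 63% of that stretch. Concerning the sequence, the blind forecast that C1-O9 would change before H3-S5 along the path holds: along the path C1-O9 changes before H3-S5. On the shape of the path, the forecast that the path would run in one stage holds: the path runs in one stage.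

B: How do H3-S5, H3-C3 and C1-O9 stand past the transition state?

A: 95% of the way along the stretch of the path in which the bonds change, the electronic energy at B3LYP-D3(BJ)/def2-SVP in the gas phase lies 10.8 kcal/mol above the minimum at the reactant end of the path; H3-S5 measures 1.36 Å (bond order 0.89), H3-C3 measures 1.91 Å (0.06), C1-O9 measures 2.42 Å (0.03). At 95% of that stretch the path is not yet at its end: the energy there lies 10.8 kcal/mol above the minimum at the product end of the path. The calculation finds a 0.0 kcal/mol reaction energy between the minima at the two ends of the path, in electronic energy at B3LYP-D3(BJ)/def2-SVP in the gas phase.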